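Question: in `C[N:6](N)[CH:4](C)[CH:3](N)[OH:9]>>C[N:6](N)[CH:3](N)[CH:4](C)[OH:9]`, which atom is most negative at the transition state of the three places, the oxygen of the hydroxyl group or the methylated nitrogen of the hydrazine group?

Answer. The chain has two neighbouring carbons; one holds a methyl group and the hydrazine nitrogen, the other an amino group and the hydroxyl group. The two groups swap carbons through a ring of four reacting atoms: C3-N6 forms, C4-O9 forms, C3-O9 breaks and C4-N6 breaks.

Reactant end of the path, transition state, product end: in that order, the labelled atoms' IAO charges, at B3LYP-D3(BJ)/def2-SVP, in e: C3 0.21, 0.18, 0.08; O9 -0.56, -0.69, -0.56; C4 -0.01, 0.08, 0.10; N6 -0.17, -0.38, -0.18. N6 is the hydrazine nitrogen that bears a methyl group and an amino group, O9 is the oxygen of the hydroxyl group, and at the transition state N6 is more negative than at the reactant end of the path, by 0.21 e, and than at the product end, by 0.20 e; at the transition state O9 is more negative than at the reactant end of the path, by 0.13 e, and than at the product end, by 0.13 e. Signs left aside, there is more charge on the labelled atoms at the transition state than at the reactant end of the path or at the product end.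

The Wiberg bond orders (IAO basis, at B3LYP-D3(BJ)/def2-SVP) of the bonds that change, again at the reactant end of the path, the transition state and the product end: C3-N6 0.01, 0.16, 0.96; C4-O9 0.04, 0.42, 0.98; C3-O9 0.95, 0.25, 0.03; C4-N6 0.98, 0.34, 0.03. C3 is the carbon with the amino group, bonded to O9 on the left of the drawing and to N6 on the right, and at the transition state C3-O9, which breaks, has gone through 76% of its change in bond order, the most among the bonds that form or break, and C3-N6, which forms, through 16%, the least. A synchronicity of 1 would mean that the bonds that form or break (C3-N6, C4-O9, C3-O9 and C4-N6) have all gone through the same share of their change in bond order at the transition state; it is 0.71. The Wiberg orders of an atom's own changing bonds, summed at the reactant end of the path, then at the transition state, then at the product end: N6 (C3-N6 and C4-N6): 0.99, 0.50, 0.99, with its lowest value at the transition state; O9 (C4-O9 and C3-O9): 0.99, 0.67, 1.01, with its lowest value at the transition state. Of every 100 labelled atoms, in the steps computed for this set as this one was, that have two or more changing bonds and are more negative at the transition state than at either end of the path, the sum of these bonds' orders is lowest at the transition state, by 0.10 or more against both ends, in 95, neither lowest nor highest by that much in 5, and highest in 0; N6 is one of the 95 with the lowest sum at the transition state; O9 is one of the 95 with the lowest sum at the transition state.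

For the exchange of the hydroxyl group and the hydrazine group between C3 and C4 the calculation gives a barrier of 90.7 kcal/mol in electronic energy above the minimum at the reactant end of the path at ωB97M-V/def2-TZVP//B3LYP-D3(BJ)/def2-SVP in the gas phase.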